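Step to work through, as drawn: `CCCCOc1cc(N2CCCNCCC2)c[n:2]c1.C[CH2:3][Br:9]>>CCCCOc1cc(N2CCCNCCC2)c[n+:2]([CH2:3]C)c1.[Br-:9]`.

N2-C3 has to form and C3-Br9 has to break, and those are the only two bonds on my list. Read left to right, the step is a substitution of halide by the ring nitrogen of a pyridine-type heteroarene.

What sits around these atoms? N2 is a ring atom of the heteroarene, and its two ring neighbours are carbons that each bear hydrogen. The carbons beyond those carry the butoxy group and the amine ring, one on each side. That amine ring is eight-membered and holds two nitrogens. C3 is a methylene carbon with a methyl group and Br9 on it. In the product N2 has a formal positive charge and carries the ethyl group, and Br9 is a bromide ion.

Open points for these notes: how long are the two bonds at the transition state, how far has each changed there, which partner gives electrons, and how high is the barrier?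

For reference, the two sides of the step have C3-Br9 at 1.96 Å at the reactant end of the path and N2-C3 at 1.49 Å at the product end of the path. Now the saddle point itself: the optimised structure has N2-C3 at 1.96 Å and C3-Br9 at 2.52 Å at the transition state. What do those lengths correspond to in terms of bonding? Note for later that Wiberg bond orders and charges come from GFN2-xTB. The calculation finds N2-C3 with a bond order of 0.36 at the transition state and C3-Br9 with a bond order of 0.52.

How are the three reacting atoms arranged at that point? They make an angle N2-C3-Br9 of 163° at the transition state.

Which partner gives electrons? In the computed structure, the substrate has given up charge at the transition state, and the bromoethane has taken up charge at the transition state.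

That leaves the height of the step. Geometries and energies come from OrbMol v2, a neural network potential. Here, read electronic energy, gas phase, counted from the complex of the two partners, save where noted. For this step the calculation has a barrier of 31.8 kcal/mol. Only one starting conformer was followed. The potential was fitted to reproduce ωB97M-V/def2-TZVPD.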